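`C[C:5]1=[C:2](C)[C@H:7](F)[C:1]1=O`

A: C1-C7 has to break, and it is the one bond that goes outright. C1-C5 rises to a double bond, C2-C7 rises to a double bond, and C5-C2 drops to a single bond.

B: Does any bond form between atoms that start unbonded?

A: None does. The drawn reactant is a four-membered ring, and the drawn product is an open chain. In the fluoro member the whole change is `C[C:5]1=[C:2](C)[C@H:7](F)[C:1]1=O>>C[C:5](/[C:2](C)=[CH:7]\F)=[C:1]=O`.

B: Walk me round the ring, atom by atom.

A: Go from C1 to C5, on to C2, on to C7, and back to C1. Cut C1-C7 and the chain runs C1, C5, C2, C7, with C1 and C7 as its two ends. C1 bears the oxygen, and that oxygen is double-bonded to it on both sides as drawn. C5 and C2 each bear a methyl group, and they share the ring double bond. C7 bears a hydrogen and one further group.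

B: And in the product?

A: C1 carries double bonds to C5 and to the oxygen. C7 stands at the end of the chain, double-bonded to C2, and it keeps its hydrogen and its group.

B: Where does the series vary?

A: At that one group on C7. The reactants are the fluoro member `C[C:5]1=[C:2](C)[C@H:7](F)[C:1]1=O`, the bromo member `C[C:5]1=[C:2](C)[C@@H:7](Br)[C:1]1=O`, the chloro member `C[C:5]1=[C:2](C)[C@H:7](Cl)[C:1]1=O` and the trifluoromethyl member `C[C:5]1=[C:2](C)[C@@H:7](C(F)(F)F)[C:1]1=O`. The ring, the two methyl groups, the oxygen and the hydrogen on C7 are common to all four, and so are the atom labels.

B: So the variation stands directly on an atom of the breaking bond?

A: Directly on it. C7 is one of the two atoms of C1-C7, and it is also one of the two atoms of C2-C7. C5 is the one ring atom that C7 has no bond to.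

B: How do the members group, as drawn?

A: Three of them, the fluoro, bromo and chloro members, put a halogen straight on C7. The trifluoromethyl member puts a carbon there, and that carbon carries three fluorines. Its product is `CC(=C=O)/C(C)=C\C(F)(F)F`, and the bromo member's is `CC(=C=O)/C(C)=C\Br`.

B: Then the questions are plain. How high is the barrier to opening the ring in each member? Do the three halogen members stand side by side? And which other quantity changes from member to member along with the barrier?

A: For the energies, the level is ωB97M-V/def2-TZVP//B3LYP-D3(BJ)/def2-SVP in the gas phase and the energies are given in electronic energy, unless something else is named; a barrier is counted from the reactant at its lowest located minimum. In the calculation, in rising order of the barrier in electronic energy above the reactant at its lowest located minimum at ωB97M-V/def2-TZVP//B3LYP-D3(BJ)/def2-SVP in the gas phase: the trifluoromethyl member, 30.8 kcal/mol; the bromo member, 37.6 kcal/mol, and the chloro member, 38.2 kcal/mol, about the same; the fluoro member, 40.4 kcal/mol.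

B: How wide is that spread?

A: Computed, it comes to a range of 9.6 kcal/mol between the lowest and the highest value of the barrier in electronic energy above the reactant at its lowest located minimum at ωB97M-V/def2-TZVP//B3LYP-D3(BJ)/def2-SVP in the gas phase in the series. Beside it stands a range of 8.1 kcal/mol between the lowest and the highest value of the barrier in electronic energy above the reactant at its lowest located minimum at B3LYP-D3(BJ)/def2-SVP in the gas phase in the series.

B: Take one quantity at a time. How do the two sides of the reaction compare in each member?

A: For the same four ring openings, in rising order of the reaction energy in electronic energy between the separate, relaxed molecules of the two sides at ωB97M-V/def2-TZVP//B3LYP-D3(BJ)/def2-SVP in the gas phase: the fluoro member, 5.9 kcal/mol, and the chloro member, 6.8 kcal/mol, about the same; the trifluoromethyl member, 8.4 kcal/mol, and the bromo member, 8.5 kcal/mol, about the same.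

B: Does the reaction energy go along with the barrier here?

A: Among the four members, in every pair that differs in both, the lower barrier in electronic energy above the reactant at its lowest located minimum at ωB97M-V/def2-TZVP//B3LYP-D3(BJ)/def2-SVP in the gas phase goes with the higher reaction energy between the separate, relaxed molecules of the two sides; in two further pairs the barrier differs though the reaction energy does not.

B: Now the transition state itself. Where does it stand on the path?

A: Charges are IAO charges and bond orders are Wiberg bond orders in the IAO basis, at B3LYP-D3(BJ)/def2-SVP. As for its place on the path, the transition state is late in all four members.

B: How far apart are C1 and C7 at that point?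

A: The optimised structures have C1-C7 at 2.13 Å at the transition state of the fluoro member and C1-C7 at 2.19 Å at the transition state of the bromo member. The remaining two show C1-C7 at 2.17 Å at the transition state of the chloro member and C1-C7 at 2.22 Å at the transition state of the trifluoromethyl member.

B: And does that distance go along with the barrier?

A: Among the four members, in every pair that differs in both, the lower barrier in electronic energy above the reactant at its lowest located minimum at ωB97M-V/def2-TZVP//B3LYP-D3(BJ)/def2-SVP in the gas phase goes with the longer C1-C7 distance at the transition state; in one further pair the barrier differs though that distance does not.

B: Now the charges on the two atoms that part.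

A: At the carbon that bears the oxygen, in rising order of the charge on C1 at the transition state: the fluoro member, 0.38 e; the bromo member, 0.41 e, and the chloro member, 0.41 e, and the trifluoromethyl member, 0.42 e, about the same. At the carbon that bears the varied group, in rising order of the charge on C7 at the transition state: the bromo member, -0.31 e, and the trifluoromethyl member, -0.31 e, about the same; the chloro member, -0.26 e; the fluoro member, 0.05 e.

B: Does the charge on C7 go along with the barrier?

A: Among the four members, in every pair that differs in both, the lower barrier in electronic energy above the reactant at its lowest located minimum at ωB97M-V/def2-TZVP//B3LYP-D3(BJ)/def2-SVP in the gas phase goes with the more negative charge on C7 at the transition state; in one further pair the barrier differs though that charge does not.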